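In `CC(=O)[C@@H:3]1[CH:2]=[CH:1][CH2:7][O:5][S@@:4]1=O>>CC(=O)/[CH:3]=[CH:2]/[CH:1]=[CH2:7].O=[S:4]=[O:5]`, the bonds to name are C3-S4 and C7-O5, and both break. As drawn, from left to right, this step is a retro-hetero-Diels-Alder loss of sulfur dioxide from a sultine to a diene.

What is the molecule on the left? You have a six-membered ring whose members run C3, C2, C1, C7, O5, S4, with one double bond inside it, between C2 and C1. C3 carries an acetyl group and one hydrogen, C7 is a methylene group, and S4 carries a further oxygen, doubly bonded, outside the ring. C3 and S4 are both drawn as stereocentres.

What is on the right? You have two molecules. One is an open chain, C3, C2, C1, C7, with the acetyl group on C3 and a methylene end at C7: this is the diene. The other is sulfur dioxide, in which S4 is doubly bonded to O5 and to the further oxygen.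

Which bonds are new, then? No two atoms that were apart on the left are joined on the right. C3-C2 rises to a double bond, C1-C7 rises to a double bond, and O5-S4 rises to a double bond. And the double bond of the ring? C2-C1 drops to a single bond. Neither C3 nor S4 is a stereocentre on the right, and the C3-C2 double bond is drawn trans, with the acetyl group and C1 on opposite sides.

The class is one in which one molecule becomes two; both reaction energies are differences between the separate, relaxed molecules of the two sides, product side less reactant side; everything here is at B3LYP-D3(BJ)/def2-SVP in the gas phase, the geometries and harmonic frequencies too; free energies are for ideal gases at 298.15 K, each species at 1 atm. For this step the calculation gives a reaction energy of 10.2 kcal/mol in electronic energy and of -6.3 kcal/mol in free energy: its correction is -16.5 kcal/mol. The entropy term alone comes to -14.3 kcal/mol: two molecules move and turn freely where one did, and what was vibration is now free motion; the rest of the correction, -2.2 kcal/mol, is zero-point energy and thermal enthalpy. Across all classes, over 8,144 computed steps in which one molecule becomes two (none larger than 24 non-hydrogen atoms), -15.1 kcal/mol is the median correction, and from -17.1 kcal/mol to -13.3 kcal/mol lie four in five; for a step whose class is not counted, that gives: electronic reaction energy less 15.1 kcal/mol, margin 2.0 kcal/mol. That margin comes from the steps counted, most of which lose a small molecule, and does not hold for every class: many steps that split a molecule take off about 18 kcal/mol. For the 326 steps counted in this class alone the correction has a median of -16.3 kcal/mol and spans -17.0 kcal/mol to -15.7 kcal/mol in four cases of five; this step's own correction lies inside that range. On a further step of the class the estimate of the reaction energy in free energy is its electronic reaction energy less 16.3 kcal/mol, give or take 0.7 kcal/mol, as far as that range reaches from the median; the two margins come from how far the corrections scatter; the error of the level itself is in neither. On this step, by the count of molecules alone, 10.2 kcal/mol less 15.1 kcal/mol gives -4.9 kcal/mol, 1.4 kcal/mol from the computed -6.3 kcal/mol: inside the count's margin of 2.0 kcal/mol. The class's rule yields 10.2 kcal/mol less 16.3 kcal/mol, that is -6.1 kcal/mol, and leaves 0.2 kcal/mol to the computed -6.3 kcal/mol: inside the class's margin of 0.7 kcal/mol; here the class's rule comes nearer. A basis as small as def2-SVP describes oxidised sulfur poorly. For steps of this kind the more reliable ωB97M-V/def2-TZVP puts the electronic reaction energy about 6 kcal/mol lower than B3LYP-D3(BJ)/def2-SVP does, which would make it about +4 kcal/mol for this step.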